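`C[N:9]([N:8](N)[CH:5](C)[NH2:3])[CH3:2]`

A: Start with the ring of six reacting atoms at the saddle point: H3, N3, C5, N8, N9, C2. The reactant is `C[N:9]([N:8](N)[CH:5](C)[NH2:3])[CH3:2]`.
B: Read it round for me.
A: H3 sits on the amino nitrogen N3. N3 is bonded to C5, C5 to N8, N8 to N9, and N9 carries the methyl carbon C2. The ring is completed where C2-H3 forms.
B: What has to give?
A: N3-H3 breaks, C5-N8 breaks, C2-N9 breaks. That cuts the molecule into three fragments: `[H]/[N:3]=[CH:5]/C`, `C/[N:9]=[N:8]/N` and methane, `C`. In the drawn products C5-N3 rises to a double bond, and N8-N9 rises to a double bond.
B: Three bonds break and one forms, all in the same step. The whole reaction, please.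
A: `C[N:9]([N:8](N)[CH:5](C)[NH2:3])[CH3:2]>>[H]/[N:3]=[CH:5]/C.C/[N:9]=[N:8]/N.[CH4:2]`
B: How high is the saddle point, and where do the three fragments lie against the reactant?
A: A convention before any energy: energies are given in electronic energy at B3LYP-D3(BJ)/def2-SVP in the gas phase, unless something else is named, and a barrier is counted from the minimum at the reactant end of the path. The geometry's own level yields a barrier of 72.3 kcal/mol in electronic energy above the minimum at the reactant end of the path at B3LYP-D3(BJ)/def2-SVP in the gas phase. For the step as a whole the calculation finds a reaction energy of 4.2 kcal/mol in electronic energy between the minima at the two ends of the path at B3LYP-D3(BJ)/def2-SVP in the gas phase.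
B: The saddle point and both minima were optimised there. Everything else is a single point on those structures?
A: Yes. We begin by leaving out the dispersion term.
B: What does that term do to the barrier?
A: Here at B3LYP-D3(BJ)/def2-SVP, in electronic energy, the D3(BJ) dispersion term moves the barrier, counted from the minimum at the reactant end of the path, by 0.8 kcal/mol, which counts as about the same. The single points then return a barrier of 73.2 kcal/mol in electronic energy above the minimum at the reactant end of the path at B3LYP/def2-SVP//B3LYP-D3(BJ)/def2-SVP in the gas phase, with a reaction energy of 0.2 kcal/mol in electronic energy between the minima at the two ends of the path at B3LYP/def2-SVP//B3LYP-D3(BJ)/def2-SVP in the gas phase.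
B: Next level by name. What comes out?
A: Computed there is a barrier of 84.4 kcal/mol in electronic energy above the minimum at the reactant end of the path at M06-2X/def2-TZVP//B3LYP-D3(BJ)/def2-SVP in the gas phase. Against the geometry's own level, going from B3LYP-D3(BJ)/def2-SVP to M06-2X/def2-TZVP//B3LYP-D3(BJ)/def2-SVP, in electronic energy in the gas phase, raises the barrier, counted from the minimum at the reactant end of the path, by 12.1 kcal/mol.
B: And the two ends of the path?
A: They are separated by a reaction energy of 8.1 kcal/mol in electronic energy between the minima at the two ends of the path at M06-2X/def2-TZVP//B3LYP-D3(BJ)/def2-SVP in the gas phase.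
B: One level remains. What is the shift?
A: In that case going from B3LYP-D3(BJ)/def2-SVP to ωB97M-V/def2-TZVP//B3LYP-D3(BJ)/def2-SVP, in electronic energy in the gas phase, raises the barrier, counted from the minimum at the reactant end of the path, by 12.2 kcal/mol. The barrier itself appears as a barrier of 84.5 kcal/mol in electronic energy above the minimum at the reactant end of the path at ωB97M-V/def2-TZVP//B3LYP-D3(BJ)/def2-SVP in the gas phase.
B: And its reaction energy?
A: The step closes with a reaction energy of 5.1 kcal/mol in electronic energy between the minima at the two ends of the path at ωB97M-V/def2-TZVP//B3LYP-D3(BJ)/def2-SVP in the gas phase.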